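A thiophene ring and a pyridine ring sit next to the moving bond of molecule A, `n1(C)c(-c2c(Cl)ccc(c2)N2Cc3c(sc([C:2]([NH:4][c:5]4cnccc4)=[O:3])c3)CC2)nc2ccccc21`: the thiophene ring carries carbonyl carbon C2, and N4 bears H4 and ring carbon C5 of the pyridine. Further out, the thiophene is fused to a nitrogen ring, whose nitrogen leads to a chlorinated benzene ring and a methylated benzimidazole. A furan ring and a thiazole ring occupy the same places in molecule B, `c1(ccc(cc1)-c1n[c:7]([NH:12][C:6](=[O:10])[c:9]2ccc([N+](=O)[O-])[o:13]2)[s:11]c1)OC`: C9 of the furan ring carries carbonyl carbon C6, and N12 bears H12 and C7 of the thiazole ring. A methoxyphenyl ring hangs on the thiazole, and a nitro group on the furan. Both moving bonds join a carbonyl carbon to a nitrogen that holds a hydrogen and an aromatic carbon. The surroundings part at the ring atoms: C5 lies between ring carbons that bear hydrogen, whereas C7 lies between S11 and a ring nitrogen, and the furan oxygen O13 stands on C9. The step, each time, is a turn about the bond from carbon to nitrogen of an N-aryl amide. The carbonyl oxygen serves as the reference for each turn. The neural network potential OrbMol v2 supplied both geometries and energies. H4 and C5 of molecule A trade places: H4 is on the side of O3 at the outset, C5 at the finish. C2-N4 of molecule A goes from 1.38 Å at the outset to 1.44 Å at the top and to 1.37 Å at the finish. N4-C5 of molecule A turns as well on the way. The measure is gas-phase electronic energy, from the first minimum. Molecule A makes a climb of 13.3 kcal/mol to the saddle point for molecule A. One starting conformer of each molecule was followed. Counted from the start, the final form of molecule A is 1.3 kcal/mol higher. OrbMol v2 stands in for ωB97M-V/def2-TZVPD. The second path is followed here atom by atom, starting from the carbonyl oxygen. The side of O10 of molecule B is held by C7 at the outset and by H12 at the finish. At the top the torsion angle O10-C6-N12-H12 of molecule B comes to 78°; it is about 180° at the outset and about 5° at the finish. At the outset the dihedral angle O10-C6-N12-C7 of molecule B is about 0°, at the top -63°, at the finish about -155°. At the top C7 and H12 of molecule B straddle the carbonyl plane and lean toward O10. C6-N12 of molecule B is 1.36 Å at the outset, 1.44 Å at the top and 1.38 Å at the finish. The other bonds at the carbonyl carbon come next. C6-O10 of molecule B moves from 1.21 Å through 1.20 Å at the top to 1.21 Å. C6-C9 of molecule B goes from 1.48 Å at the outset to 1.47 Å at the top and to 1.48 Å at the finish. The nitrogen centre and its bond to the thiazole ring follow. The total of the bond angles around N12 of molecule B reads about 350° at the top, against 360° at the outset and 357° at the finish. C7-N12 of molecule B turns as well on the way. At the outset the tilt about C7-N12, counted from flat, of molecule B is about 0°, at the top about 25°, at the finish about 35°. The last distance links the amide hydrogen to the furan ring. At the outset the contact H12···O13 of molecule B is 2.3 Å, at the top 3.2 Å, at the finish 3.8 Å. Molecule B makes a climb of 19.5 kcal/mol to the saddle point for molecule B, paired with 12.7 kcal/mol for the reverse step of molecule B. Each molecule has one computed saddle point here, and others may exist. Counted from the start, the final form of molecule B is 6.8 kcal/mol higher. Molecule B has the higher barrier, 6.2 kcal/mol above that of molecule A. The thiophene and pyridine rings of molecule A stand opposite the furan and thiazole rings of molecule B. These are different molecules, so a gap in barrier need not come from the axis alone.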